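`C[C:5]#[N+:3][CH2-:6].COC(=O)C[C:4](C)=[CH2:9]>>COC(=O)C[C@@:4]1(C)[CH2:6][N:3]=[C:5](C)[CH2:9]1`

`C[C:5]#[N+:3][CH2-:6].C[C:4](CC#N)=[CH2:9]>>C[C:5]1=[N:3][CH2:6][C@@:4](C)(CC#N)[CH2:9]1`

The pair shown is made of two reactions of a single class: each time, from left to right as drawn, a 1,3-dipolar cycloaddition of a nitrile ylide to an alkene.

Same in both the (methoxycarbonyl)methyl member and the cyanomethyl member: the left-hand side starts with the nitrile ylide, with a methyl group on C5, C5 triple-bonded to N3, and the methylene end C6 on N3, the formal positive charge on N3 and the negative one on C6. Its partner on that side is an alkene: the methylene end C9 double-bonded to C4, and C4 carrying a methyl group and one other substituent. The right-hand side is a single molecule with a five-membered ring, C4, C6, N3, C5 and C9 in that order round it, and no formal charges. New on the right: two bonds, C5-C9 and C6-C4. C9-C4 drops to a single bond, and the carbon-nitrogen triple bond is a double bond in the ring. C4 now has four different groups on it. The one group that changes is that substituent on C4: (methoxycarbonyl)methyl in one member, cyanomethyl in the other. On each side it is bonded directly to C4, an atom whose bonds change, through its methylene carbon; the ester carbon or the cyano carbon stands two bonds from C4.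

The reaction energies compared are electronic ones, for the gas phase; lower means more negative or less positive, and a lower member is named only where the two differ by more than 1.0 kcal/mol; either member's reaction energy is a difference between the separate, relaxed molecules of the two sides: right-hand side less left-hand side; structures are not part of the comparison: reactants and products are those optimised at B3LYP-D3(BJ)/def2-SVP for both levels. For the reaction energy at M06-2X/def2-TZVP the calculation returns -75.9 kcal/mol for the (methoxycarbonyl)methyl member and -74.7 kcal/mol for the cyanomethyl member; the (methoxycarbonyl)methyl member's reaction energy is the lower of the two, by 1.2 kcal/mol. At ωB97M-V/def2-TZVP the (methoxycarbonyl)methyl member shows a reaction energy of -79.8 kcal/mol, the cyanomethyl member one of -78.8 kcal/mol: a difference of 1.0 kcal/mol, too close to call. The difference, the cyanomethyl member's reaction energy less the (methoxycarbonyl)methyl member's, is what a formal exchange would cost or give: the cyanomethyl member's reaction forwards together with the (methoxycarbonyl)methyl member's backwards. As the level changes, the (methoxycarbonyl)methyl member's reaction energy shifts by -3.9 kcal/mol, the cyanomethyl member's by -4.1 kcal/mol; the difference between the two changes by 0.2 kcal/mol, from +1.2 kcal/mol to +1.0 kcal/mol. For this class the count runs over 328 pairs, which draw on 315 reactions: the median sizes are 3.7 kcal/mol for the shift of a reaction energy and 0.2 kcal/mol for the change of a difference; in eight pairs out of ten the change stays at 0.4 kcal/mol or less; ranking is possible at M06-2X/def2-TZVP for 211 pairs: at ωB97M-V/def2-TZVP the ranking comes out the same in 201, opposite in none, too close to call in 10; this pair is one of the pairs counted for the class. On a further pair from this class, take the difference at ωB97M-V/def2-TZVP to be its value at M06-2X/def2-TZVP: within 0.4 kcal/mol of that value eight times out of ten; in 201 of the 211 ranked pairs the lower member stays the same; one reaction energy alone shifts by 3.7 kcal/mol in the median, at least double the 0.2 kcal/mol of a difference; the accuracy of either level is not what these counts test. This pair's own difference changes by 0.2 kcal/mol between the two settings, within the rule's 0.4 kcal/mol; the (methoxycarbonyl)methyl member lies lower at M06-2X/def2-TZVP, while at ωB97M-V/def2-TZVP no lower member can be named.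

How often such an estimate holds was counted on some computed cases of the class; for further cases it may hold less often.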